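Three bonds have to be made or broken in `C[CH2:4][C:9](N)(N)[NH:5][NH:8]N>>N/[N:8]=[NH+:5]/[C-:9](N)N.C[CH3:4]`: C4-H8 forms, C9-C4 breaks and N8-H8 breaks. In this step, as in every member of its class, a carbon-hydrogen bond forms, a carbon-carbon bond breaks, a hydrogen-nitrogen bond breaks and a nitrogen-nitrogen single bond becomes a double bond; the members are steps that start from one molecule, all from a public data set and recomputed here. Of a structure only the changing bonds, and which of them have an atom in common, decide on membership; 10 non-hydrogen atoms is the largest member's size.

What is the starting molecule? It is one open chain with no ring. C9 is a saturated carbon with four neighbours: two amino groups, N5, and C4, the methylene carbon of an ethyl group. N5 bears one hydrogen and links C9 to N8. N8 bears H8 and a terminal amino group, and these nitrogens make an unbranched run of three.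

How do the atoms that meet stand to each other? Four bonds separate C4 from H8 in the reactant, along the path through C9, N5 and N8.

What comes out? Two molecules leave the step. One is ethane, in which C4 now bears the former H8 beside its methyl group. In the other, C9 bears the two amino groups and N5, with a formal negative charge. N5 keeps its hydrogen and carries a formal positive charge and a double bond to N8, whose other neighbour is the amino group.

Counted from the minimum at the reactant end of the path: electronic energies, gas phase, geometries from B3LYP-D3(BJ)/def2-SVP throughout. 49.5 kcal/mol at B3LYP-D3(BJ)/def2-SVP, 58.0 kcal/mol at ωB97M-V/def2-TZVP: this step's barrier moves by +8.5 kcal/mol between the two. In its class, 57 steps computed alike, the same change comes to +7.3 kcal/mol in the median and to between +5.9 kcal/mol and +8.8 kcal/mol in eight of ten: this step lies inside that span. Take the barrier at B3LYP-D3(BJ)/def2-SVP of a next step computed alike and add the median of its class; the barrier at ωB97M-V/def2-TZVP should lie within 1.5 kcal/mol of that: it held in eight of ten or more of these steps. This step's own barriers, 49.5 kcal/mol at B3LYP-D3(BJ)/def2-SVP and 58.0 kcal/mol at ωB97M-V/def2-TZVP, differ by 8.5 kcal/mol; once the median is added the distance is 1.2 kcal/mol (the sum: 56.8 kcal/mol): within the allowance. This step is one of the 57 steps counted.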